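In `O=C(C(F)(F)F)/[CH:3]=[S+:9]/[O-:5].CS[CH:6]=[CH2:2]>>CS[C@H:6]1[C@H:3](C(=O)C(F)(F)F)[S:9][O:5][CH2:2]1`, two new bonds have to be made: C3-C6 closes between the carbon that bears the trifluoroacetyl group and the alkene carbon that bears the methylthio group, and O5-C2 closes between the oxygen on sulfur and the methylene end of the alkene. C3-S9 drops to a single bond, and C6-C2 drops to a single bond. C3, S9, O5, C2 and C6 then make up the five-membered ring of the product, with the methylthio group on C6 and the trifluoroacetyl group on C3.

As drawn, from left to right, this step is a 1,3-dipolar cycloaddition of a sulfine (a thiocarbonyl oxide) to an alkene. This sulfine has two forms, and this step starts from the one with the larger group on carbon across from the oxygen; its barrier and reaction energy count from that form alone.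

At the saddle point the reacting atoms form a ring of five atoms, in an exo arrangement, with the trifluoroacetyl carbonyl group s-trans to the reacting C3-S9 double bond. That saddle point and the minima on both sides were optimised at B3LYP-D3(BJ)/def2-SVP; each other level discussed here is a single point on those geometries. How high is the barrier, what reaction energy goes with it, and how far do these numbers differ from level to level?

The level is B3LYP-D3(BJ)/def2-SVP in the gas phase, the energies are given in electronic energy and a barrier is counted from the separated molecules, unless something else is named. For the geometries' own level, the calculation gives a 6.3 kcal/mol barrier above the separated molecules, in electronic energy at B3LYP-D3(BJ)/def2-SVP in the gas phase. The overall step comes with a reaction energy that comes to -45.2 kcal/mol between the separate, relaxed molecules of the two sides, in electronic energy at B3LYP-D3(BJ)/def2-SVP in the gas phase.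

The discussion now takes the single points one at a time, and it covers these levels and this one saddle point alone. The first of them gives a 13.3 kcal/mol barrier above the separated molecules, in electronic energy at M06-2X/6-311+G(d,p)//B3LYP-D3(BJ)/def2-SVP in the gas phase. How large is the shift? Set against B3LYP-D3(BJ)/def2-SVP, M06-2X/6-311+G(d,p)//B3LYP-D3(BJ)/def2-SVP raises the barrier, counted from the separated molecules, by 7.0 kcal/mol; both barriers are in electronic energy in the gas phase. The overall step here comes with a reaction energy that comes to -49.8 kcal/mol between the separate, relaxed molecules of the two sides, in electronic energy at M06-2X/6-311+G(d,p)//B3LYP-D3(BJ)/def2-SVP in the gas phase.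

The second single point gives a 15.1 kcal/mol barrier above the separated molecules, in electronic energy at PBE0-D3(BJ)/def2-TZVP//B3LYP-D3(BJ)/def2-SVP in the gas phase. The same question applies to it. Set against B3LYP-D3(BJ)/def2-SVP, PBE0-D3(BJ)/def2-TZVP//B3LYP-D3(BJ)/def2-SVP raises the barrier, counted from the separated molecules, by 8.8 kcal/mol; both barriers are in electronic energy in the gas phase. For the overall step, the calculation has a reaction energy that comes to -36.7 kcal/mol between the separate, relaxed molecules of the two sides, in electronic energy at PBE0-D3(BJ)/def2-TZVP//B3LYP-D3(BJ)/def2-SVP in the gas phase.

The third single point gives a 24.1 kcal/mol barrier above the separated molecules, in electronic energy at ωB97X-D/def2-TZVP//B3LYP-D3(BJ)/def2-SVP in the gas phase. What is its shift? Set against B3LYP-D3(BJ)/def2-SVP, ωB97X-D/def2-TZVP//B3LYP-D3(BJ)/def2-SVP raises the barrier, counted from the separated molecules, by 17.8 kcal/mol; both barriers are in electronic energy in the gas phase. The account of this step closes with a reaction energy that comes to -33.3 kcal/mol between the separate, relaxed molecules of the two sides, in electronic energy at ωB97X-D/def2-TZVP//B3LYP-D3(BJ)/def2-SVP in the gas phase.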